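The forecaster could see the structures of the two molecules and the bonds that change. It could see no number from the calculation: no energy, no length, no bond order. The step in front of it is `C/[C:3](c1ccc(Cl)cc1)=[S+:1]\[O-:6].FC(F)(F)[C:5]#[CH:2]>>C[C@@:3]1(c2ccc(Cl)cc2)[S:1][O:6][CH:2]=[C:5]1C(F)(F)F`.

The step drawn here, read from left to right, is a 1,3-dipolar cycloaddition of a sulfine (a thiocarbonyl oxide) to an alkyne.

Partner A is `C/[C:3](=[S+:1]\[O-:6])c1ccc(Cl)cc1`, which bears S1, C3 and O6, and partner B is `[CH:2]#[C:5]C(F)(F)F`, which bears C2 and C5.

What can be read off the drawing? S1 stands between C3 and O6, with a formal positive charge on S1 and a formal negative charge on O6. C3 carries the methyl group and the chlorophenyl ring. C5 carries the trifluoromethyl group, and C2 is the terminal carbon of the alkyne, with its hydrogen. C3-C5 and O6-C2 are the new bonds, and C3-S1 drops to a single bond. The product ring has five atoms, C3, S1, O6, C2 and C5, with a double bond between C2 and C5.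

What would somebody make of this with no computer at hand? The forecaster reasoned that the trifluoromethyl group would pull electron density from the alkyne and leave C2 as its electrophilic end. It expected the oxygen end of the dipole to reach for that carbon. The forecaster judged that the methyl and aryl groups would shield C3 and that the trifluoromethyl group would shield C5. C3-C5 should therefore stay the longer of the two contacts at the saddle point.

For the barrier, the costs should come from several sides. The forecaster expected the linear alkyne to resist bending. The fully substituted C3 should add to the cost, and the loss of aryl conjugation should add more. The trifluoromethyl group should pay back part of it. The forecaster concluded that these items would balance at a single figure for the barrier.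

On the place of the saddle point, the forecaster reasoned that both forming bonds would be only partly developed and that the alkyne would be only partly bent. It judged that the transition state should sit midway along the path.

What does the path look like between the two sides? Along the path the bonds change in one stage, and the saddle point has a single imaginary frequency of 413i cm-1.

How long are the two forming bonds there? The optimised structure has C3-C5 at 2.40 Å at the transition state. The forecast of 2.45 Å for C3-C5 is 0.05 Å longer than the calculated value and counts as a hit. For the other bond, the calculation has O6-C2 at 1.99 Å. The forecast of 2.05 Å for O6-C2 is 0.06 Å longer than the calculated value and counts as a hit. For scale, the finished ring has C3-C5 at 1.53 Å at the product end of the path and O6-C2 at 1.34 Å.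

How much of each bond exists at that point? Here by bond order is meant the Wiberg bond order in the IAO basis, by charge the IAO charge, at B3LYP-D3(BJ)/def2-SVP. The forming bonds stand at C3-C5 with a bond order of 0.24 at the transition state and O6-C2 with a bond order of 0.37. Beside them the calculation has C3-S1 with a bond order of 1.29, C5-C2 with a bond order of 2.45 and S1-O6 with a bond order of 1.11. C3-C5 has covered 25% of the way to its product bond order, and O6-C2 has covered 32% of the way to its product bond order. The two forming bonds have made 28% of their change in bond order on average. The blind forecast that the transition state would be central does not hold: the saddle point is early.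

Does charge pass between the molecules on the way up? Partner A has given up 0.09 e of charge at the transition state, and partner B has taken up 0.09 e of charge at the transition state. Two values mark the oxygen: O6 with a charge of -0.80 e at the reactant end of the path, then O6 with a charge of -0.67 e at the transition state. The pair for the alkyne carbon with the trifluoromethyl group is C5 with a charge of -0.11 e at the reactant end of the path, then C5 with a charge of -0.19 e at the transition state.

Which orbital pair lies closer? The sulfine contributes the HOMO of partner A at -6.2 eV at B3LYP-D3(BJ)/def2-SVP and the LUMO of partner A at -2.5 eV at B3LYP-D3(BJ)/def2-SVP. The alkyne contributes the HOMO of partner B at -8.9 eV at B3LYP-D3(BJ)/def2-SVP and the LUMO of partner B at -0.3 eV at B3LYP-D3(BJ)/def2-SVP. The gap from the HOMO of partner B to the LUMO of partner A at B3LYP-D3(BJ)/def2-SVP, 6.3 eV, is larger than the gap from the HOMO of partner A to the LUMO of partner B at B3LYP-D3(BJ)/def2-SVP, 5.9 eV.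

What does it cost to bring both molecules into their saddle-point shapes? The level is ωB97M-V/def2-TZVP//B3LYP-D3(BJ)/def2-SVP in the gas phase and the energies are given in electronic energy, unless something else is named; a barrier is counted from the separated molecules. The electronic distortion energy of partner A at B3LYP-D3(BJ)/def2-SVP in the gas phase, 11.6 kcal/mol, and that of partner B, 11.6 kcal/mol, are about the same. Against this cost stands an electronic interaction energy of -16.6 kcal/mol between the two distorted partners at the transition state at B3LYP-D3(BJ)/def2-SVP in the gas phase.

How much energy separates the two sides of the drawn step? The calculation gives a reaction energy of -54.4 kcal/mol in electronic energy between the separate, relaxed molecules of the two sides at ωB97M-V/def2-TZVP//B3LYP-D3(BJ)/def2-SVP in the gas phase.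

The last question is the height of the climb. A first figure is a barrier in electronic energy above the separated molecules at B3LYP-D3(BJ)/def2-SVP in the gas phase that comes to 6.5 kcal/mol. The final figure is a barrier in electronic energy above the separated molecules at ωB97M-V/def2-TZVP//B3LYP-D3(BJ)/def2-SVP in the gas phase that comes to 17.1 kcal/mol. The blind forecast of 21.0 kcal/mol for the barrier in electronic energy above the separated molecules at ωB97M-V/def2-TZVP//B3LYP-D3(BJ)/def2-SVP in the gas phase lies 3.9 kcal/mol over the calculated value.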